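Look at the ring of five atoms in which the bonds change, and read it off the reaction as drawn: `CC[C:6]#[N+:1][N-:9]C.CC/[CH:8]=[CH:3]/C>>CC[C:6]1=[N:1][N:9](C)[C@H:3](C)[C@H:8]1CC`. C6, N1 and N9 come from the first molecule, C8 and C3 from the second. As drawn, from left to right, this step is a 1,3-dipolar cycloaddition of a nitrile imine to an alkene. C6 carries an ethyl group and N9 a methyl group; on the other partner, C8 bears an ethyl group and C3 a methyl group. Two bonds form: C6-C8 closes one edge of the ring and N9-C3 closes the other. In the same step, C8-C3 drops to a single bond and C6-N1 drops from a triple to a double bond.

So how high is the barrier? One saddle point has several correct numbers. Which kind of energy do you quote, and where do you start counting?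

Let us fix one convention before any number: energies are given in electronic energy at ωB97M-V/def2-TZVP//B3LYP-D3(BJ)/def2-SVP in the gas phase and a barrier is counted from the separated molecules, unless something else is named. Begin with the bare value, where the calculation gives a 7.4 kcal/mol barrier above the separated molecules, in electronic energy at ωB97M-V/def2-TZVP//B3LYP-D3(BJ)/def2-SVP in the gas phase. What about zero-point energy? There you arrive at an 8.5 kcal/mol barrier above the separated molecules, in electronic energy with zero-point energy at ωB97M-V/def2-TZVP//B3LYP-D3(BJ)/def2-SVP in the gas phase. Next on the ladder stands an 8.0 kcal/mol barrier above the separated molecules, in enthalpy at ωB97M-V/def2-TZVP//B3LYP-D3(BJ)/def2-SVP in the gas phase. Then comes free energy, and here you read a 21.7 kcal/mol barrier above the separated molecules, in free energy (harmonic, 1 atm) at ωB97M-V/def2-TZVP//B3LYP-D3(BJ)/def2-SVP in the gas phase.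

The treatment of low modes after Grimme places each vibration's entropy between that of a harmonic oscillator and that of a free rotor, closer to the rotor the softer the vibration, while zero-point energy and enthalpy stay harmonic. With that treatment the saddle point carries a 22.0 kcal/mol barrier above the separated molecules, in free energy (low modes after Grimme, 1 atm) at ωB97M-V/def2-TZVP//B3LYP-D3(BJ)/def2-SVP in the gas phase. Now switch the standard state, and you have a 20.1 kcal/mol barrier above the separated molecules, in free energy (low modes after Grimme, 1 M) at ωB97M-V/def2-TZVP//B3LYP-D3(BJ)/def2-SVP in the gas phase.

So far every value starts from the separated molecules. You can also start from the complex that the two partners form. What do you find then? You find a 12.1 kcal/mol barrier above the complex of the two partners, in electronic energy at ωB97M-V/def2-TZVP//B3LYP-D3(BJ)/def2-SVP in the gas phase. The same zero also carries a 14.2 kcal/mol barrier above the complex of the two partners, in free energy (low modes after Grimme, 1 M) at ωB97M-V/def2-TZVP//B3LYP-D3(BJ)/def2-SVP in the gas phase.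

How far apart do the two zeros lie? Counted from the complex of the two partners the barrier in electronic energy at B3LYP-D3(BJ)/def2-SVP in the gas phase is 6.2 kcal/mol higher than counted from the separated molecules. One caution: in a basis of this size each partner borrows the other's basis functions once the two are close, which lowers the complex and the transition state by a few kcal/mol against the separated molecules (basis-set superposition).

Where does the step lead? The path ends with a reaction energy that comes to -56.6 kcal/mol between the minima at the two ends of the path, in electronic energy at B3LYP-D3(BJ)/def2-SVP in the gas phase. The path also has a reaction energy that comes to -63.6 kcal/mol between the minima at the two ends of the path, in electronic energy at ωB97M-V/def2-TZVP//B3LYP-D3(BJ)/def2-SVP in the gas phase.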